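`CN(C)C(=O)[C@:4]1(C)[CH2:1][O:6][C:9]1=O`

The ring carbon C4 bears a methyl group and a dimethylamide group, and it has two ring neighbours: the methylene carbon C1 and the carbonyl carbon C9. C1 is bound to the ring oxygen O6, and O6 is bound to C9. These atoms make up a four-membered lactone ring, with the carbonyl oxygen of C9 outside the ring. C4 carries four different groups and is the one stereocentre of the molecule as drawn. The step as drawn is `CN(C)C(=O)[C@:4]1(C)[CH2:1][O:6][C:9]1=O>>CN(C)C(=O)[C:4](C)=[C:9]=O.[CH2:1]=[O:6]`.

One molecule stands on the left and two on the right, so the ring must open at two places. The right side holds a ketene, which contains C4 and C9, and formaldehyde, which consists of C1, O6 and the two hydrogens of the methylene group. Each product thus takes two neighbouring ring atoms. The carbon-carbon bond C4-C1 breaks, and the carbon-oxygen bond O6-C9 breaks; these two ring bonds share no atom. The other two ring bonds survive as links between their atoms: C4-C9 rises to a double bond, and C1-O6 rises to a double bond. C9 ends with two double bonds, one to C4 and one to its own oxygen, which is the cumulated unit of a ketene. C4 ends with three neighbours, namely the methyl carbon, the amide carbonyl carbon and C9, so the stereocentre is gone on the right side. The methyl and dimethylamide groups stay on C4 in the ketene, and the hydrogens stay on their carbons. The step is a cycloreversion of the lactone ring, and all four bond changes belong to the same step, with one saddle point between the lactone and the pair of products.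

Energies are electronic, at B3LYP-D3(BJ)/def2-SVP; the barrier is counted from the minimum at the reactant end of the path; each number in a solvent rests on single points at the gas-phase geometries and is set against the gas phase; 0.5 kcal/mol or less counts as about the same. The calculation gives this ring cleavage a barrier of 57.9 kcal/mol in the gas phase. For acetonitrile, the conductor-like model raises the barrier by 0.4 kcal/mol; SMD raises it by 0.8 kcal/mol: the first counts as about the same as in the gas phase. For toluene, the conductor-like model raises the barrier by 0.2 kcal/mol; SMD raises it by 0.6 kcal/mol: the first counts as about the same as in the gas phase. In the conductor-like model the barrier comes out about the same in acetonitrile and in toluene: 0.2 kcal/mol apart. Charges are IAO charges. The labelled atoms are the ring atoms C4, C1, O6 and C9 of the lactone as drawn: C4-C1 and O6-C9 break, and C4-C9 and C1-O6 each rise to a double bond. The labelled atoms bear 0.16 e more charge, whatever its sign, at the transition state than at the reactant end of the path. Of every 100 steps computed alike whose labelled atoms bear over 0.10 e more charge, signs aside, at the transition state, acetonitrile in the conductor-like model lowers the barrier in 64, leaves it about the same in 20 and raises it in 16: this step is one of the 20 with about the same barrier; in SMD acetonitrile raises this step's barrier.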